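The bonds to make and break stand in `C/[CH:7]=[C:4](\C)C[NH:5][C:9](=O)O>>C[CH:7]([C:9](=O)O)[C:4]1(C)C[NH:5]1`: C9-C7 and N5-C4 form, and N5-C9 breaks.

The class of this step gathers steps that start from one molecule, drawn from two public data sets and recomputed at one level, in each of which, as here, a carbon-carbon bond forms, a carbon-nitrogen bond forms, a carbon-nitrogen bond breaks and a carbon-carbon double bond becomes a single bond. The sorting looks at the changing bonds and at which of them share an atom, at nothing beyond in the molecule; the members hold up to 10 non-hydrogen atoms.

The starting molecule is an open-chain carbamic acid. N5 carries one hydrogen, the carboxyl carbon C9 and a methylene group, and that methylene links N5 to C4. C9 bears a carbonyl oxygen and a hydroxyl group. C4 is one end of the alkene and carries a methyl group beside the methylene. C7 is the other end of the alkene and carries a methyl group and one hydrogen. The C4-C7 double bond drops to a single bond. At the saddle point the reacting atoms C9, C7, C4 and N5 form a ring of four atoms. The product is an aziridine, and what is new in it is a three-membered ring made of C4, N5 and the methylene carbon. C4 is now a ring carbon with C7 as its side chain, and C7 now bears a carboxylic acid group. The nitrogen N5 is now a ring amine with its one hydrogen, and the carboxyl group has gone from nitrogen to carbon.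

In this class one molecule passes through the saddle point; level, geometries and harmonic frequencies: B3LYP-D3(BJ)/def2-SVP, gas phase; both barriers count from the minimum at the reactant end of the path. Zero-point energy is what a molecule's vibrations keep at absolute zero; a barrier takes in its change from starting point to saddle point. For this step the calculation gives 76.2 kcal/mol in electronic energy and 74.3 kcal/mol with zero-point energy: its correction is -1.9 kcal/mol. -2.0 kcal/mol is the median correction over 180 of the class's steps, and -3.8 kcal/mol to -1.2 kcal/mol holds four in five of them; the step told here lies inside that range. With only the electronic barrier of a further step in hand: take off 2.0 kcal/mol, keep 1.8 kcal/mol as margin; at least four of five counted steps lay inside. Checked on this step itself: 74.2 kcal/mol from the rule, 74.3 kcal/mol from the calculation, a distance of 0.1 kcal/mol, inside the margin.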